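`C[CH:8]=[N+:1]=[N-:7].COC[C:4]#[N:5]>>COC[C:4]1=[N:5][N:7]=[N:1][C@H:8]1C`

`[CH2:8]=[N+:1]=[N-:7].COC[C:4]#[N:5]>>COC[C:4]1=[N:5][N:7]=[N:1][CH2:8]1`

As drawn, from left to right, either reaction is a 1,3-dipolar cycloaddition of a diazo compound to a cyano group.

The single change between the two structures is the group on C8, an atom that gains a bond: the methyl member carries a methyl group there, and the hydrogen member a hydrogen atom. Diazoethane is the diazo compound of the methyl member, diazomethane that of the hydrogen member; in each, C8 is double-bonded to the central N1, which is double-bonded to the terminal N7. The partner of both is methoxyacetonitrile, whose cyano group joins C4 to N5, with a methoxymethyl group on C4. In both reactions C8-C4 forms and N7-N5 forms, and no bond breaks outright. C8-N1 drops to a single bond, and C4-N5 drops to a double bond. Each product is a five-membered ring of C8, N1, N7, N5 and C4, holding three nitrogen atoms; C8 bears the methyl group and one hydrogen atom in the methyl member's product and two hydrogen atoms in the hydrogen member's.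

The zero of both barriers is the separated molecules; two barriers that lie 1.0 kcal/mol or less apart count as too close to call; one set of geometries, from the gas phase, serves both media; every barrier below is an electronic energy at B3LYP-D3(BJ)/def2-SVP. In the gas phase the calculation gives 11.6 kcal/mol for the methyl member and 14.1 kcal/mol for the hydrogen member: the two lie 2.5 kcal/mol apart, and the methyl member has the lower barrier. In a conductor-like polarizable continuum model of toluene the barrier is 11.5 kcal/mol for the methyl member and 13.8 kcal/mol for the hydrogen member; the methyl member's is the lower by 2.3 kcal/mol. Between the gas phase and the conductor-like model of toluene the two barriers move by -0.1 kcal/mol (the methyl member) and -0.3 kcal/mol (the hydrogen member): the gap (the hydrogen member's barrier less the methyl member's) goes from +2.5 kcal/mol to +2.3 kcal/mol and so moves by 0.2 kcal/mol. With 32 pairs of 31 reactions of this class counted, a gap moves by 0.5 kcal/mol in the median where a barrier moves by 0.5 kcal/mol (sizes alone), and by 1.3 kcal/mol or less in eight pairs of ten; counted over the 23 pairs whose gap is called in the gas phase: the same order in the conductor-like model of toluene in 21, the other order in none, too close to call in 2; this pair is one of those counted. With a further pair of the class in view, the gap in the conductor-like model of toluene is estimated as the gap in the gas phase, plus or minus 1.3 kcal/mol in eight cases of ten; a single barrier moves no further here than a gap: 0.5 kcal/mol in the median against 0.5 kcal/mol; how true the continuum model is lies outside these numbers. The gap of this pair moves by 0.2 kcal/mol, which lies within the 1.3 kcal/mol that covers eight cases of ten; the order of the two holds, with the methyl member the lower in the gas phase as in the conductor-like model of toluene.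

How often such an estimate holds was counted on some computed cases of the class; for further cases it may hold less often.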